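My starting point is the forecaster's: `C[Si](C)(C)O/[CH:9]=[CH:7]/[CH2:2][O:6][C:5](C)=[CH2:3]>>C[Si](C)(C)O[C@H:9]([CH2:3][C:5](C)=[O:6])[CH:7]=[CH2:2]`. The forecaster thought of six atoms in a closed array with the bonds moving around it.

The step drawn here, read from left to right, is a Claisen-type [3,3]-sigmatropic rearrangement of an allyl vinyl or allyl aryl ether, sulfide or amine.

I read the atoms and commit to them. O6 links C2 to C5. C5 carries a methyl group and a double bond to C3. C2 is bonded to C7, and C7 is double-bonded to C9. C9 carries the trimethylsiloxy group. In the product, C9 is bonded to C3, C5 is a ketone carbon, and C7 and C2 make a terminal alkene. So C3-C9 forms and O6-C2 breaks. C5-O6 rises to a double bond. C2-C7 rises to a double bond. C3-C5 drops to a single bond. C7-C9 drops to a single bond.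

Now the forecaster's route to a barrier. The forecaster reasoned that the methyl on C5 would donate into the developing carbonyl. It thought this should lower the barrier a little. The forecaster pictured C2, C7 and C9 as an allylic fragment with cationic character at C9. It expected the oxygen on C9 to make that fragment easier to develop. The forecaster concluded that both groups should pull the barrier somewhat below that of the unsubstituted parent.

Then the geometry. The forecaster assumed that the carbon-oxygen bond would stretch well beyond its normal distance before much of the carbon-carbon bond existed. It expected the donor on C9 to loosen the transition state further. The forecaster judged that C3-C9 would be the longer of the two partial bonds. The forecaster reasoned that advanced breaking and partial making would place the transition state central overall.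

I turn to the calculation and take the energy. Energies are given in electronic energy at ωB97M-V/def2-TZVP//B3LYP-D3(BJ)/def2-SVP in the gas phase and a barrier is counted from the reactant at its lowest located minimum, unless something else is named. The climb comes out as a 31.7 kcal/mol barrier above the reactant at its lowest located minimum, in electronic energy at ωB97M-V/def2-TZVP//B3LYP-D3(BJ)/def2-SVP in the gas phase. The blind forecast of 27.5 kcal/mol for the barrier in electronic energy above the reactant at its lowest located minimum at ωB97M-V/def2-TZVP//B3LYP-D3(BJ)/def2-SVP in the gas phase came out 4.2 kcal/mol too low. I note the far end of the step as well, with a reaction energy of -19.4 kcal/mol between the reactant and the product, each at its lowest located minimum, in electronic energy at ωB97M-V/def2-TZVP//B3LYP-D3(BJ)/def2-SVP in the gas phase.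

Next I need the shape. At the saddle point, the six atoms of the ring lie roughly as in the chair form of cyclohexane.

Now the forming bond. My yardstick is the finished bond, C3-C9 at 1.54 Å at the product end of the path. The optimised structure has C3-C9 at 2.37 Å at the transition state. The forecast of 2.28 Å for C3-C9 came out 0.09 Å too short, which counts as a hit.

I go on to the breaking bond. My yardstick here is the intact bond, O6-C2 at 1.43 Å at the reactant end of the path. Then comes O6-C2 at 2.00 Å at the transition state. The forecast of 1.95 Å for O6-C2 came out 0.05 Å too short, which counts as a hit.

How far has each bond come? I need a measure for that. The bond orders are of Wiberg's kind, in the IAO basis and the charges are IAO charges, at B3LYP-D3(BJ)/def2-SVP. The two partial bonds are C3-C9 with a bond order of 0.29 at the transition state and O6-C2 with a bond order of 0.36. The bonds headed for double-bond order show C5-O6 with a bond order of 1.39 and C2-C7 with a bond order of 1.47. The old double bonds stand at C3-C5 with a bond order of 1.48 and C7-C9 with a bond order of 1.39.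

I put those into progress. C3-C9 has covered 30% of the way to its product bond order. O6-C2 has covered 61% of the way to its product bond order. O6-C2 is further along than C3-C9 at the transition state. On average the two forming and breaking bonds stand at 45% of their change in bond order at the transition state. The calculation assigns a synchronicity of 0.66 at the transition state. Along the path O6-C2 changes before C3-C9. The path has a single stage.

One question remains, the position of the saddle point: the blind forecast that the transition state would be central holds: the saddle point is central.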